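Bonds to make and break in this step, `C[C:6](C)([C:2]#N)[C@H:1](O)[CH:9]=O>>C[C:6](C)=[CH:1]O.N#[C:2][CH:9]=O`: C9-C2 forms, while C6-C2 and C1-C9 break. By its class are meant the steps of two public data sets, computed anew, that share its pattern of bonds formed, broken and changed in order between the same elements. Now the reactant, atom by atom, for my own later reference. It is an open-chain hydroxy aldehyde that also carries a cyano group, with no ring as drawn. C9 is the aldehyde carbon: it bears its hydrogen and its doubly bonded oxygen, and C1 is its one carbon neighbour. C1 is a stereocentre and bears a hydrogen, a hydroxyl group, C9 and C6. C6 is quaternary, with two methyl groups, C1 and C2 on it. C2 is the cyano carbon, triple-bonded to nitrogen, and C6 is its one carbon neighbour. All four reacting atoms are carbons, and as drawn they line up as a chain: C9, C1, C6, C2. The two ends of that chain, C9 and C2, are the pair that gets joined. At the saddle point, C1, C9, C2 and C6 form a ring of four atoms. The hydroxyl group, the aldehyde oxygen and the carbon-nitrogen triple bond all stay as drawn, and every hydrogen stays on its atom. One molecule gives two. The enol `C[C:6](C)=[CH:1]O` is new in its C6-C1 bond, which rises to a double bond, and C1 is no longer a stereocentre. The other product, formyl cyanide `N#[C:2][CH:9]=O`, is new in its C9-C2 bond: the aldehyde carbon now bears the cyano group. Geometries from B3LYP-D3(BJ)/def2-SVP; on them electronic energies in the gas phase, barriers from the minimum at the reactant end of the path. At B3LYP/def2-SVP this step's barrier is 66.8 kcal/mol, at B3LYP-D3(BJ)/def2-SVP 66.5 kcal/mol: a move by -0.3 kcal/mol. Eight of ten of the 413 steps of its class computed alike show a move between -1.3 kcal/mol and +0.1 kcal/mol, with a median of -0.5 kcal/mol: this step lies inside that span. The class's median move, -0.5 kcal/mol, is small: what counts on a next step of this class computed alike is the allowance: the barrier at B3LYP/def2-SVP with the median added came within 0.8 kcal/mol of the barrier at B3LYP-D3(BJ)/def2-SVP in eight of ten or more of these steps. For this step too the sum came within the allowance: 66.3 kcal/mol, 0.2 kcal/mol from its barrier at B3LYP-D3(BJ)/def2-SVP; taken as it is, the barrier at B3LYP/def2-SVP misses that at B3LYP-D3(BJ)/def2-SVP by 0.3 kcal/mol; this step is itself among the 413 steps counted.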